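I start from one drawing: `CC(C)[C@@]1(C)C[C@H:1]2[C:3](=O)[O:4][C@@H:8]1[CH:9]=[CH:7]2>>O=[C:3]=[O:4].CC(C)[C@@]1(C)C[CH:1]=[CH:7][CH:9]=[CH:8]1`.

The forecaster pictured C3 and O4 as a two-atom bridge across a six-membered ring. The step drawn here, read from left to right, is a retro-Diels-Alder loss of carbon dioxide from the bicyclic adduct of a 2-pyrone and an alkene.

Now I read the drawing myself. C3 carries the carbonyl oxygen and is bonded to O4. C3 is also bonded to C1. O4 is also bonded to C8. The ring runs from C1 through a methylene carbon to a quaternary carbon, which bears a methyl group and an isopropyl group. From there it goes on to C8, C9 and C7 and closes at C1. C7 and C9 share the one ring double bond of the reactant.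

I commit to what must change. C1-C3 breaks. C8-O4 breaks. The bridge leaves as carbon dioxide, and O4-C3 rises to a double bond. In the ring, C1-C7 rises to a double bond. C9-C8 rises to a double bond as well. C7-C9 drops to a single bond. The ring that stays has two double bonds, and the quaternary carbon stays as drawn.

Now the forecast, one step at a time. The forecaster reasoned that C8-O4 would be the weaker and more polar of the two breaking bonds. It thought the new double bond toward C9 would help C8 let go of O4. It also expected the carbonyl on C3 to take on lone-pair character from oxygen. The forecaster concluded that the carbon-oxygen bond would run ahead and be clearly the longer one at the transition state. It expected C1-C3 to stay shorter while C3 began to straighten toward carbon dioxide.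

The forecaster reasoned that the step would be strongly exergonic. It reasoned that much stretching would still be needed before the diene could form. The forecaster assumed that both bonds would already be well stretched at the transition state. It judged that this transition state would be central. The forecaster judged that the quaternary carbon beside C8 would take slightly off the barrier.

I leave the forecast here and go to the saddle point. The saddle point has a single imaginary frequency of 485i cm-1. Of the stretching of the two breaking bonds in the imaginary mode, C1-C3 makes up 67%.

I take the carbon-carbon bond now. It starts from a C1-C3 distance of 1.53 Å at the reactant end of the path. In the calculation the same bond stands at a C1-C3 distance of 1.79 Å at the transition state. The forecast of 2.05 Å for C1-C3 is 0.26 Å longer than the calculated value.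

Now the carbon-oxygen bond. It starts from a C8-O4 distance of 1.45 Å at the reactant end of the path. The optimised structure has a C8-O4 distance of 2.23 Å at the transition state. The forecast of 2.25 Å for C8-O4 is 0.02 Å longer than the calculated value and counts as a hit.

I want a second measure of each bond. Charges are IAO charges and bond orders are Wiberg bond orders in the IAO basis, at B3LYP-D3(BJ)/def2-SVP. The two breaking bonds show C1-C3 with a bond order of 0.59 at the transition state and C8-O4 with a bond order of 0.25. In the ring I read C1-C7 with a bond order of 1.27, C9-C8 with a bond order of 1.44 and C7-C9 with a bond order of 1.44. The bridge itself has O4-C3 with a bond order of 1.51.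

How far has each breaking bond come? C1-C3 has made 37% of its change in bond order, and C8-O4 has made 73% of its change in bond order. On average the two breaking bonds stand at 55% of their change in bond order. On the look of the saddle point, the blind forecast that the transition state would be central holds: the transition state is central. The path has a single stage.

I check the charges in pairs, each atom at both points. For the oxygen of the bridge I read -0.34 e on O4 at the reactant end of the path and -0.45 e on O4 at the transition state. For the carbon of the bridge I read 0.51 e on C3 at the reactant end of the path and 0.53 e on C3 at the transition state.

That leaves the energy. Energies are given in free energy (low modes after Grimme, 1 atm) at PBE0-D3(BJ)/def2-TZVP//B3LYP-D3(BJ)/def2-SVP in the gas phase, unless something else is named, and a barrier is counted from the minimum at the reactant end of the path. Across the whole step the calculation has a reaction energy of -8.4 kcal/mol in free energy (low modes after Grimme, 1 atm) between the minima at the two ends of the path at PBE0-D3(BJ)/def2-TZVP//B3LYP-D3(BJ)/def2-SVP in the gas phase.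

The medium comes next. Going from the gas phase to a conductor-like polarizable continuum model of acetonitrile at B3LYP-D3(BJ)/def2-SVP, in electronic energy, lowers the barrier, counted from the reactant at its lowest located minimum, by 2.1 kcal/mol. Going from the gas phase to a conductor-like polarizable continuum model of toluene at B3LYP-D3(BJ)/def2-SVP, in electronic energy, lowers the barrier, counted from the reactant at its lowest located minimum, by 1.1 kcal/mol.

Now the climb itself, level by level. Keeping the structures of the saddle point and of the minima on both sides as B3LYP-D3(BJ)/def2-SVP gave them, the barrier in free energy (low modes after Grimme, 1 atm) above the minimum at the reactant end of the path in the gas phase is 29.5 kcal/mol at B3LYP-D3(BJ)/def2-SVP, 28.8 kcal/mol at B3LYP/6-31G(d), 38.9 kcal/mol at M06-2X/6-31G(d), 36.7 kcal/mol at ωB97M-V/def2-TZVP and 33.2 kcal/mol at PBE0-D3(BJ)/def2-TZVP. The blind forecast of 29.0 kcal/mol for the barrier in free energy (low modes after Grimme, 1 atm) above the minimum at the reactant end of the path at PBE0-D3(BJ)/def2-TZVP//B3LYP-D3(BJ)/def2-SVP in the gas phase lies 4.2 kcal/mol under the calculated value.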